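Look at what sits on the reacting atoms in `N#Cc1ccc([N:1]=[N+:2]=[N-:6])cc1.C[C:5]#[C:7]C(F)F>>C[c:5]1[n:1](-c2ccc(C#N)cc2)[n:2][n:6][c:7]1C(F)F`: N1 carries a 4-cyanophenyl group, C5 carries a methyl group, and C7 carries the difluoromethyl group. Beside it we write `C[N:1]=[N+:2]=[N-:6].C[C:5]#[C:7]C(F)F>>C[n:1]1[n:2][n:6][c:7](C(F)F)[c:5]1C`, with the same alkyne, and here N1 carries a methyl group. In both reactions N1-C5 and N6-C7 form, and the three nitrogens with C5 and C7 close a ring of five atoms. The one change we have made sits directly on an atom that gains a bond.

What might that change do to the barrier? From the structures one would expect the 4-cyanophenyl ring to be conjugated with the azide. The forecaster reasoned that charge developing at the nitrogens would spread into the ring and lower the energy of the bent azide. It reasoned that the cyano group would pull electron density out of the azide and make it a better acceptor toward the alkyne. A methyl group on N1 was thought to offer no such help. The forecaster concluded that the 4-cyanophenyl member would have the lower barrier and that a clear gap would separate the two.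

The setting, unless another is named: electronic energy, ωB97M-V/def2-TZVP//B3LYP-D3(BJ)/def2-SVP, the gas phase, with a barrier measured from the complex of the two partners. The blind forecast that the 4-cyanophenyl member would have the lower barrier does not hold: the barrier in electronic energy above the complex of the two partners at ωB97M-V/def2-TZVP//B3LYP-D3(BJ)/def2-SVP in the gas phase for the methyl member, 23.9 kcal/mol, is lower than that for the 4-cyanophenyl member, 25.3 kcal/mol. On the size of the gap, the blind forecast of 1.5 kcal/mol for the gap by which the 4-cyanophenyl member would lie below the other, both barriers taken in electronic energy above the complex of the two partners at ωB97M-V/def2-TZVP//B3LYP-D3(BJ)/def2-SVP in the gas phase, came out 2.9 kcal/mol too large. From one member to the other, the barrier in electronic energy above the complex of the two partners at ωB97M-V/def2-TZVP//B3LYP-D3(BJ)/def2-SVP in the gas phase of the 4-cyanophenyl member lies 1.4 kcal/mol above that of the methyl member.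

Now we look at each transition state, where the five reacting atoms stand in a ring. Bond orders are Wiberg bond orders in the IAO basis, at B3LYP-D3(BJ)/def2-SVP. The change stands on N1. We ask about N1-C5, then about N6-C7 at the other end of the azide. For these two bonds, the two members are about the same in the mean share of their change in bond order that the two forming bonds have made, the share of its change in bond order that N1-C5 has made and the share of its change in bond order that N6-C7 has made, all at the transition state. The transition state is early in both members.

How evenly do the two new bonds form? In the methyl member, N6-C7 and N1-C5 are about equally far along at the transition state of the methyl member. For the pair, the synchronicity at the transition state of the 4-cyanophenyl member, 0.86, is smaller than that at the transition state of the methyl member, 0.96.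

Where does each step end? We draw the finished ring under each reaction and compare. The reaction energy in electronic energy between the minima at the two ends of the path at ωB97M-V/def2-TZVP//B3LYP-D3(BJ)/def2-SVP in the gas phase for the methyl member, -73.9 kcal/mol, is lower than that for the 4-cyanophenyl member, -66.7 kcal/mol.

One more pair of barriers belongs on the board. The methyl member has a 20.8 kcal/mol barrier in electronic energy above the complex of the two partners at B3LYP-D3(BJ)/def2-SVP in the gas phase for the methyl member. The 4-cyanophenyl member has a 22.2 kcal/mol barrier in electronic energy above the complex of the two partners at B3LYP-D3(BJ)/def2-SVP in the gas phase for the 4-cyanophenyl member.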